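Beside the reacting atoms of this step stand an acetyl group and a chlorine atom, both on the same partner, while the other partner carries hydrogen alone at its reacting carbons: `[CH2:1]=[CH:2][CH:3]=[CH2:9].CC(=O)/[CH:7]=[CH:6]/Cl>>CC(=O)[C@@H:7]1[CH2:1][CH:2]=[CH:3][CH2:9][C@H:6]1Cl`. As drawn, from left to right, this step is a Diels-Alder reaction.

The molecule `[CH2:1]=[CH:2][CH:3]=[CH2:9]` is butadiene, a chain of four carbons with double bonds at C1-C2 and C3-C9 and a single bond at C2-C3. Its ends, C1 and C9, are unsubstituted methylene carbons, and the inner carbons C2 and C3 bear one hydrogen each. The molecule `CC(=O)/[CH:7]=[CH:6]/Cl` has one carbon-carbon double bond, C7-C6, with one hydrogen on each of its two carbons. C7 bears the acetyl group, attached through the carbonyl carbon, which also carries a methyl group. C6 bears the chlorine atom directly. As drawn, the acetyl group and the chlorine atom lie on opposite sides of C7-C6.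

The labels pair the ends of the two molecules: C1-C7 forms, and C9-C6 forms. Within the four-carbon chain, C1-C2 drops to a single bond, C3-C9 drops to a single bond, and C2-C3 rises to a double bond. C7-C6 drops to a single bond. The bonds to chlorine and to the carbonyl oxygen stay as drawn. What is new in `CC(=O)[C@@H:7]1[CH2:1][CH:2]=[CH:3][CH2:9][C@H:6]1Cl` is a six-membered ring, closed by the two new bonds, with its one double bond at C2-C3. C7 and C6 are now neighbouring stereocentres of that ring, bearing the acetyl group and the chlorine atom.

Both barriers are electronic energies in the gas phase, counted from the separated molecules, on geometries from B3LYP-D3(BJ)/def2-SVP. From B3LYP-D3(BJ)/def2-SVP to B3LYP-D3(BJ)/def2-TZVP this step's barrier goes from 10.9 kcal/mol to 14.7 kcal/mol: by +3.8 kcal/mol. Of its class 3,831 steps are computed alike: for them that move has a median of +4.1 kcal/mol, and eight of ten lie between +3.3 kcal/mol and +5.1 kcal/mol: this step lies inside that span. A next step of this class computed alike: its barrier at B3LYP-D3(BJ)/def2-SVP plus the class's median, give or take 1.0 kcal/mol, is what to expect at B3LYP-D3(BJ)/def2-TZVP: it held in eight of ten or more of these steps. Held against this step: the sum, 15.0 kcal/mol, lies 0.3 kcal/mol from the barrier at B3LYP-D3(BJ)/def2-TZVP, 14.7 kcal/mol: inside the allowance.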